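In `CC(C)[C:3]#[N+:4][O-:5]` an isopropyl group sits on C3, and C3 is joined by a triple bond to N4, which carries a formal positive charge; O5, bonded to N4, carries a formal negative charge. In `c1cncc([C:7]#[CH:9])c1` the triple bond runs between C7 and C9. C7 bears the pyridine ring, at a ring carbon separated from the ring nitrogen by one further ring carbon, and C9 bears only a hydrogen. The whole step is drawn as `CC(C)[C:3]#[N+:4][O-:5].c1cncc([C:7]#[CH:9])c1>>CC(C)[c:3]1[n:4][o:5][cH:9][c:7]1-c1cccnc1`. The step drawn here, read from left to right, is a 1,3-dipolar cycloaddition of a nitrile oxide to an alkyne. Two bonds form, C3-C7 and O5-C9. The isopropyl group stays on C3 and the pyridine ring stays on C7, so in the product `CC(C)[c:3]1[n:4][o:5][cH:9][c:7]1-c1cccnc1` these two substituted carbons are neighbours in a five-membered ring, and O5 is bonded to C9, the carbon that keeps its hydrogen.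

At the saddle point the reacting atoms form a ring of five atoms. This saddle point and the minima on both sides were optimised at B3LYP-D3(BJ)/def2-SVP, and every other level named below is a single point on those geometries. How high is the barrier at the geometry's own level? What does each single point do to that number? And what reaction energy belongs to each level?

Energies are given in electronic energy at B3LYP-D3(BJ)/def2-SVP in the gas phase and a barrier is counted from the separated molecules, unless something else is named. Four single points stand beside the geometry's own level, and they are taken here one functional after another, one basis set after another. From B3LYP-D3(BJ)/def2-SVP to B3LYP/6-31G(d)//B3LYP-D3(BJ)/def2-SVP the barrier, counted from the separated molecules, rises by 6.6 kcal/mol; both barriers are in electronic energy in the gas phase. Turning to a different functional on the basis set of the geometry's own level, from B3LYP-D3(BJ)/def2-SVP to ωB97X-D/def2-SVP//B3LYP-D3(BJ)/def2-SVP the barrier, counted from the separated molecules, rises by 3.3 kcal/mol; both barriers are in electronic energy in the gas phase. Keeping that functional and turning to another basis set, from B3LYP-D3(BJ)/def2-SVP to ωB97X-D/def2-TZVP//B3LYP-D3(BJ)/def2-SVP the barrier, counted from the separated molecules, rises by 6.2 kcal/mol; both barriers are in electronic energy in the gas phase. With one further functional on that second basis set, from B3LYP-D3(BJ)/def2-SVP to ωB97M-V/def2-TZVP//B3LYP-D3(BJ)/def2-SVP the barrier, counted from the separated molecules, rises by 4.1 kcal/mol; both barriers are in electronic energy in the gas phase.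

Now the barriers themselves, in the same order. The saddle point carries a 9.9 kcal/mol barrier at B3LYP-D3(BJ)/def2-SVP in the gas phase, in electronic energy, above the separated molecules. The first single point gives a 16.5 kcal/mol barrier at B3LYP/6-31G(d)//B3LYP-D3(BJ)/def2-SVP in the gas phase, in electronic energy, above the separated molecules. The second gives a 13.2 kcal/mol barrier at ωB97X-D/def2-SVP//B3LYP-D3(BJ)/def2-SVP in the gas phase, in electronic energy, above the separated molecules. The third gives a 16.1 kcal/mol barrier at ωB97X-D/def2-TZVP//B3LYP-D3(BJ)/def2-SVP in the gas phase, in electronic energy, above the separated molecules. The fourth gives a 14.0 kcal/mol barrier at ωB97M-V/def2-TZVP//B3LYP-D3(BJ)/def2-SVP in the gas phase, in electronic energy, above the separated molecules.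

The step as a whole, from the two reactants to the product, is taken in the same order. The geometry's own level gives a -79.1 kcal/mol reaction energy at B3LYP-D3(BJ)/def2-SVP in the gas phase, in electronic energy, between the separate, relaxed molecules of the two sides. The first single point comes to a -74.4 kcal/mol reaction energy at B3LYP/6-31G(d)//B3LYP-D3(BJ)/def2-SVP in the gas phase, in electronic energy, between the separate, relaxed molecules of the two sides. The second comes to a -85.6 kcal/mol reaction energy at ωB97X-D/def2-SVP//B3LYP-D3(BJ)/def2-SVP in the gas phase, in electronic energy, between the separate, relaxed molecules of the two sides. The third comes to a -79.5 kcal/mol reaction energy at ωB97X-D/def2-TZVP//B3LYP-D3(BJ)/def2-SVP in the gas phase, in electronic energy, between the separate, relaxed molecules of the two sides. The fourth comes to a -82.0 kcal/mol reaction energy at ωB97M-V/def2-TZVP//B3LYP-D3(BJ)/def2-SVP in the gas phase, in electronic energy, between the separate, relaxed molecules of the two sides.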